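The step drawn as `C1C[C:3](=[CH2:8])[C:4]1=[CH2:1].FC(F)C[CH:9]=[O:2]>>FC(F)C[C@H:9]1[CH2:1][C:4]2=[C:3](CC2)[CH2:8][O:2]1` has two bonds to make: C1-C9 and C8-O2. C9-O2 drops to a single bond, and so do C1-C4 and C3-C8, while C4-C3 rises to a double bond. The four-membered ring of the diene stays in the product and carries that new double bond.

As drawn, from left to right, this step is a hetero-Diels-Alder reaction of a diene with a heterodienophile.

On which structures do the energies rest? The saddle point and the minima on both sides were optimised at B3LYP-D3(BJ)/def2-SVP. At that saddle point the reacting atoms form a ring of six atoms, and its shape is exo. Every other level in this text is a single point on those same geometries.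

How high is the barrier? Unless the sentence names something else, read every energy as electronic energy at B3LYP-D3(BJ)/def2-SVP in the gas phase and every barrier as measured from the separated molecules. The calculation gives the step a 16.9 kcal/mol barrier in electronic energy above the separated molecules at B3LYP-D3(BJ)/def2-SVP in the gas phase.

What do the other levels give for this one saddle point? The first single point leaves out the dispersion term, and it brings a 24.5 kcal/mol barrier in electronic energy above the separated molecules at B3LYP/def2-SVP//B3LYP-D3(BJ)/def2-SVP in the gas phase. A second keeps the dispersion term and changes the basis set, with a 22.2 kcal/mol barrier in electronic energy above the separated molecules at B3LYP-D3(BJ)/def2-TZVP//B3LYP-D3(BJ)/def2-SVP in the gas phase. Then comes an 18.8 kcal/mol barrier in electronic energy above the separated molecules at M06-2X/6-31G(d)//B3LYP-D3(BJ)/def2-SVP in the gas phase. The last pair of levels shares one functional across two basis sets. One of the pair has a 20.5 kcal/mol barrier in electronic energy above the separated molecules at ωB97X-D/def2-SVP//B3LYP-D3(BJ)/def2-SVP in the gas phase. The other has a 25.0 kcal/mol barrier in electronic energy above the separated molecules at ωB97X-D/def2-TZVP//B3LYP-D3(BJ)/def2-SVP in the gas phase.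

Now the reaction energies, level by level, in the same order. The step starts from a reaction energy that comes to -24.8 kcal/mol in electronic energy between the separate, relaxed molecules of the two sides at B3LYP-D3(BJ)/def2-SVP in the gas phase. Leaving out the dispersion term brings a reaction energy that comes to -19.2 kcal/mol in electronic energy between the separate, relaxed molecules of the two sides at B3LYP/def2-SVP//B3LYP-D3(BJ)/def2-SVP in the gas phase. With the other basis set stands a reaction energy that comes to -17.3 kcal/mol in electronic energy between the separate, relaxed molecules of the two sides at B3LYP-D3(BJ)/def2-TZVP//B3LYP-D3(BJ)/def2-SVP in the gas phase. Then comes a reaction energy that comes to -31.9 kcal/mol in electronic energy between the separate, relaxed molecules of the two sides at M06-2X/6-31G(d)//B3LYP-D3(BJ)/def2-SVP in the gas phase. The last pair has a reaction energy that comes to -30.2 kcal/mol in electronic energy between the separate, relaxed molecules of the two sides at ωB97X-D/def2-SVP//B3LYP-D3(BJ)/def2-SVP in the gas phase. Its second member has a reaction energy that comes to -23.6 kcal/mol in electronic energy between the separate, relaxed molecules of the two sides at ωB97X-D/def2-TZVP//B3LYP-D3(BJ)/def2-SVP in the gas phase.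

How large is each shift in the barrier, counted against the level of the geometry? For the dispersion term, at B3LYP-D3(BJ)/def2-SVP, in electronic energy, the D3(BJ) dispersion term lowers the barrier, counted from the separated molecules, by 7.6 kcal/mol. For the basis set, in electronic energy in the gas phase, the change from B3LYP-D3(BJ)/def2-SVP to B3LYP-D3(BJ)/def2-TZVP//B3LYP-D3(BJ)/def2-SVP raises the barrier, counted from the separated molecules, by 5.3 kcal/mol. For the next single point, in electronic energy in the gas phase, the change from B3LYP-D3(BJ)/def2-SVP to M06-2X/6-31G(d)//B3LYP-D3(BJ)/def2-SVP raises the barrier, counted from the separated molecules, by 1.9 kcal/mol. Of the last pair, in electronic energy in the gas phase, the change from B3LYP-D3(BJ)/def2-SVP to ωB97X-D/def2-SVP//B3LYP-D3(BJ)/def2-SVP raises the barrier, counted from the separated molecules, by 3.6 kcal/mol. For its second member, in electronic energy in the gas phase, the change from B3LYP-D3(BJ)/def2-SVP to ωB97X-D/def2-TZVP//B3LYP-D3(BJ)/def2-SVP raises the barrier, counted from the separated molecules, by 8.1 kcal/mol.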